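When two four-membered rings open, one into a chain and one into two molecules, what does each barrier look like on the way from the electronic energy to the free energy?

`[H]/N=[C:4]1\[C-:10](O)[C@@H:7](O)[NH2+:2]1>>[H]/N=[C:4](\[C:10](O)=[CH:7]/O)[NH2:2]` is the first reaction, and its four labelled atoms are the place to begin. C4 is a ring carbon that carries, outside the ring, a double bond to an imine nitrogen with one hydrogen. C10 is the ring carbon beside it; it bears a hydroxyl group and, as drawn, a negative formal charge. C7 is a ring carbon with one hydrogen and a hydroxyl group of its own, and the drawing marks it as a stereocentre. N2 is a ring nitrogen with two hydrogens and a positive formal charge, bonded to C7 on one side and to C4 on the other. The ring is four-membered, three carbons and one nitrogen, and the two formal charges cancel to a neutral molecule. Counting hydrogens gives six: one on the imine nitrogen, two on N2, one on C7 and one on each of the two hydroxyl oxygens.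

`O=[C:1]1[O:5][C:11](=O)[O:8]1>>O=[C:1]=[O:8].O=[C:11]=[O:5]` is the second reaction. C1 and C11 are both ring carbons, each with a double bond to an oxygen outside the ring. O5 and O8 are the two ring oxygens, and each of them bridges C1 and C11. The ring is again four-membered, two carbons and two oxygens in alternation, and nothing in it carries a formal charge. The molecule holds carbon and oxygen alone; there is no hydrogen anywhere in it.

Now the changes. In the nitrogen ring one bond breaks: N2-C7 breaks, and it is the one bond drawn on the left that is absent on the right. C10-C7 rises to a double bond. With the ring open, N2 is a plain amino group on C4, free of formal charge, and C10 is drawn without its negative charge. The product is an open chain: C4 holds the imine nitrogen, the amino nitrogen N2 and C10, while C10 and C7, each still with its hydroxyl group, stand at the two ends of a carbon-carbon double bond that the reactant did not have. The stereocentre drawn at C7 is gone.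

In the oxygen ring two bonds break: C1-O5 breaks and C11-O8 breaks. C1-O8 rises to a double bond, and C11-O5 rises to a double bond. Each carbon keeps one ring oxygen and its outer oxygen. What is left is two separate molecules of carbon dioxide, one built on C1 and O8, the other on C11 and O5.

Side by side, the two have something in common: each starts from one molecule with a four-membered ring, and each opens it. In each, the atoms whose bonds change are the ring atoms themselves. They part in much else. One ring holds nitrogen and carbon and carries formal charges, hydroxyl groups and hydrogens; the other is made of carbon and oxygen throughout. One gives up a single ring bond and stays whole as a chain; the other gives up two ring bonds on opposite sides and comes apart. In terms of what goes in and what comes out, the second reaction turns one molecule into two, the first reaction one into one; in neither is a hydrogen among the atoms whose bonds form or break.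

How high is the barrier of each ring opening, kind of energy by kind of energy? All barriers here stand at ωB97M-V/def2-TZVP on geometries from B3LYP-D3(BJ)/def2-SVP in the gas phase; each barrier is counted from the minimum at the reactant end of the path. A frequency calculation at B3LYP-D3(BJ)/def2-SVP gives the zero-point and thermal terms; the temperature is 298.15 K. The barrier of the first reaction, kind by kind, in kcal/mol: 14.7 (electronic energy), 13.6 (with zero-point energy), 13.5 (enthalpy), 13.6 (free energy, harmonic, 1 atm), 13.6 (free energy, low modes after Grimme, 1 M). For the second reaction, in kcal/mol: 13.2 in electronic energy, 11.8 with zero-point energy, 12.0 as an enthalpy, 11.1 as a free energy (harmonic, 1 atm), 11.2 as a free energy (low modes after Grimme, 1 M). A move of the standard state from 1 atm to 1 M changes neither free-energy barrier: one species goes in and one saddle point comes out in each reaction. The low modes' treatment after Grimme moves the first reaction's barrier by about 0.0 and the second's by about 0.0 kcal/mol in the last step, apart from the standard state.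

For the ring opening to a chain and the ring parting into two carbon dioxide molecules, adding zero-point energy moves the first reaction's barrier by -1.1 and the second's by -1.4 kcal/mol: about the same step in both. In the first reaction the bond N2-C7 breaks, and the zero-point energy is told next: above 2,500 cm-1 the first reaction has six modes in the reactant and six at the saddle point, the second none and none. In the second reaction the bond C1-O5 breaks, and the zero-point energy is told next: of the two zero-point steps the modes above 2,500 cm-1 give +0.1 in the first reaction and 0.0 kcal/mol in the second, about the same; all other modes together give -1.2 and -1.4 kcal/mol. Where one ring stays a single chain and the other comes apart, in 62 of 100 pairs of this kind the zero-point step is the lower for the reaction whose molecule ends as more; in this pair the two steps are about the same. Where does the opening of the nitrogen ring stand among its own kind? -1.1 kcal/mol is the first reaction's zero-point step; the 2,376 reactions in which one molecule stays one, with no hydrogen among the atoms whose bonds form or break, whose changing bonds close a ring of four, have a median of -1.7, with the first tenth at -3.2 and the last at -0.7 kcal/mol: it lies between the two tenths. For the ring ending as two carbon dioxide molecules, the second reaction's zero-point step, -1.4 kcal/mol, lies above the last tenth of the 518 reactions in which one molecule ends as more, with no hydrogen among the atoms whose bonds form or break, whose changing bonds close a ring of four: median -2.6, first and last tenth -3.6 and -1.6 kcal/mol. Between the opening to the chain and the parting into carbon dioxide, the first reaction's barrier less the second's is +1.5 kcal/mol in electronic energy and +2.4 kcal/mol in free energy (low modes after Grimme, 1 M): the gap moves by no more than 1.0 kcal/mol.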